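`C[C:6]#[CH:2].COc1ccc([S:5][OH:7])cc1>>COc1ccc([S@@:5]([C:6](C)=[CH2:2])=[O:7])cc1`

`C[C:6]#[CH:2].COC(=O)c1ccc([S:5][OH:7])cc1>>COC(=O)c1ccc([S@@:5]([C:6](C)=[CH2:2])=[O:7])cc1`

Each of the two reactions drawn here, read from left to right, is a syn addition of a sulfenic acid to an alkyne over five centres, giving the vinyl sulfoxide.

What stays the same in both reactions is the alkyne and the reacting core of the acid. The alkyne is propyne: C2 is its terminal carbon and carries one hydrogen, C6 is its internal carbon and carries a methyl group, and C2-C6 is drawn as the triple bond. The acid in each case is an aryl sulfenic acid, with S5 bound to the aromatic ring and to O7, and O7 bound to H7. In the same step, C2-H7 forms, C6-S5 forms and O7-H7 breaks. The sulfur-oxygen bond stays in place, drawn single in the acid and double in the product, and C2-C6 is drawn double in the product.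

The one group that is changed sits on the aromatic ring, para to the carbon bound to S5. The 4-methoxyphenyl member has a methoxy group there, and the 4-(methoxycarbonyl)phenyl member has a methyl ester group, joined to the ring through its carbonyl carbon. This position lies further off: the group stands on none of S5, O7, H7, C2 or C6, and on no atom next to them, and none of its bonds forms or breaks. Each product is a vinyl sulfoxide in which S5 carries the aryl ring, O7 and C6, with one configuration drawn at S5. C6 carries the methyl group and the terminal methylene C2, which holds its original hydrogen and the former H7.

For either member a barrier is the height above the separated molecules; the barriers are given in electronic energy, in the gas phase; a gap is called only where it is larger than 1.0 kcal/mol; the energies at both levels rest on the geometries optimised at B3LYP-D3(BJ)/def2-SVP.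

The 4-methoxyphenyl member comes to a barrier of 13.6 kcal/mol at M06-2X/def2-TZVP, the 4-(methoxycarbonyl)phenyl member to one of 14.7 kcal/mol; the 4-methoxyphenyl member's is the lower by 1.1 kcal/mol.

At ωB97M-V/def2-TZVP the calculation gives 12.7 kcal/mol for the 4-methoxyphenyl member and 13.6 kcal/mol for the 4-(methoxycarbonyl)phenyl member; with 0.9 kcal/mol between the two, the barriers are too close to call.

From M06-2X/def2-TZVP to ωB97M-V/def2-TZVP the 4-methoxyphenyl member's barrier moves by -0.9 kcal/mol and the 4-(methoxycarbonyl)phenyl member's by -1.1 kcal/mol; the gap, the 4-(methoxycarbonyl)phenyl member's barrier less the 4-methoxyphenyl member's, goes from +1.1 kcal/mol to +0.9 kcal/mol: a move of 0.2 kcal/mol.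

Among 217 counted pairs that 172 reactions of the class form, barriers move by 0.7 kcal/mol in the median, gaps by 0.2 kcal/mol, each taken without its sign; in eight of ten pairs the gap moves by 0.4 kcal/mol at most; among the 104 pairs with a called gap at M06-2X/def2-TZVP the order is the same at ωB97M-V/def2-TZVP for 95, the other way round for none and too close to call for 9; this pair is one of those counted.

As for a further pair of this class, the gap at M06-2X/def2-TZVP carries over to ωB97M-V/def2-TZVP as it is, within 0.4 kcal/mol in eight cases of ten; against a gap's 0.2 kcal/mol, a barrier's own median move is 0.7 kcal/mol: twice as much or more; these numbers leave aside how near either level comes to the truth.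

The gap of this pair moves by 0.2 kcal/mol, which lies within the 0.4 kcal/mol that covers eight cases of ten; the pair's order, called at M06-2X/def2-TZVP, comes too close to call at ωB97M-V/def2-TZVP.

How often such an estimate holds was counted on some computed cases of the class; for further cases it may hold less often.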